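`[CH:7]#[N+:5][S-:9].C[C:1](C)=[CH:6]c1c(F)c(F)c(F)c(F)c1F`

Notes to self on one step, kept short for rereading. On the left stand two partners. The smaller one is a chain of three heavy atoms: C7, then N5, then S9. C7 carries one hydrogen and is tied to N5 by a triple bond. N5 has the formal positive charge, and S9, at the other end of the chain, has the formal negative charge and no substituent. The larger partner is an alkene. C1 carries two methyl groups, and C6 carries one hydrogen plus a benzene ring with five fluorine atoms, one on each remaining ring carbon. The two alkene carbons differ: C1 bears no hydrogen, and C6 does.

The reaction as drawn: `[CH:7]#[N+:5][S-:9].C[C:1](C)=[CH:6]c1c(F)c(F)c(F)c(F)c1F>>C[C:1]1(C)[S:9][N:5]=[CH:7][C@@H:6]1c1c(F)c(F)c(F)c(F)c1F`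

The step drawn here, read from left to right, is a 1,3-dipolar cycloaddition of a nitrile sulfide to an alkene.

Reading the two sides against each other, two bonds form. C7-C6 joins the two hydrogen-bearing carbons, and S9-C1 joins the sulfur end to the carbon with the two methyl groups. C6-C1 drops to a single bond. C7-N5 goes from the triple bond on the left to a double bond on the right. The formal charges on N5 and S9 are gone in the drawn product. That product holds a five-membered ring made of sulfur, nitrogen and three carbons. C1 keeps both methyl groups, and C6 keeps the fluorinated ring.

Now the path. The level is B3LYP-D3(BJ)/def2-SVP in the gas phase and the energies are given in electronic energy, unless something else is named; a barrier is counted from the complex of the two partners. Bond orders are Wiberg bond orders in the IAO basis. Along the path the bonds change in one stage.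

Look at the gap between C7 and C6, then at the one between S9 and C1. 1% into the stretch of the path in which the bonds change, the electronic energy at B3LYP-D3(BJ)/def2-SVP in the gas phase stands at 8.2 kcal/mol above the complex of the two partners; C7-C6 is 2.65 Å long (bond order 0.05), S9-C1 is 3.04 Å long (0.06).

Where does the transition state lie? The transition state lies at 30% of the stretch of the path in which the bonds change, and judged by how far the bond changes have come, the transition state is early.

How high does it stand? The calculation gives a 13.1 kcal/mol barrier in electronic energy above the complex of the two partners at B3LYP-D3(BJ)/def2-SVP in the gas phase. Beside it stands a 16.7 kcal/mol barrier in electronic energy above the complex of the two partners at ωB97M-V/def2-TZVP//B3LYP-D3(BJ)/def2-SVP in the gas phase.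

Back to C7-C6 and S9-C1. 50% into the stretch of the path in which the bonds change, the electronic energy at B3LYP-D3(BJ)/def2-SVP in the gas phase stands at 6.7 kcal/mol above the complex of the two partners; C7-C6 is 1.91 Å long (bond order 0.63), S9-C1 is 2.68 Å long (0.48).

The point at 50% of that stretch is not the path's end: its energy stands 41.2 kcal/mol above the minimum at the product end of the path. The step has a reaction energy in electronic energy between the minima at the two ends of the path at B3LYP-D3(BJ)/def2-SVP in the gas phase that comes to -34.5 kcal/mol. With the geometries unchanged, a better level, ωB97M-V/def2-TZVP, gives this step a reaction energy of -43.1 kcal/mol.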